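Seeing `COc1cc(N[C@H](C)CCCN2C(=O)[C@H](C)[N@@H+:3]([C@:4](Oc3ccccc3)(OC(C)(C)C)[O-:6])C2(C)C)c2ncccc2c1.c1ccc[c:2](=[O:1])[nH:9]1>>O([C@:4]([N:3]1C(C)(C)N(CCC[C@H](Nc2c3c(cccn3)cc(OC)c2)C)C([C@@H]1C)=O)([OH:6])OC(C)(C)C)c1ccccc1.c1ccc[n:9][c:2]1[OH:1]`, the forecaster thought of the separated charges on N3 and O6 and judged them poorly stabilised in the gas phase. The drawing shows a proton relay through 2-pyridone which converts a zwitterionic tetrahedral adduct into the neutral one. In the reactants, N3 carries H3 and a positive charge, O6 carries a negative charge on C4, and the pyridone holds H9 on N9 with O1 as its carbonyl oxygen. In the products, the former H9 is bonded to O6 and the former H3 to O1. Two bonds form, O6-H9 and H3-O1, and two break, N3-H3 and N9-H9.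

The forecaster pictured the charged adduct as a high-energy and shallow species held up mainly by strong contacts with the pyridone. O6 should be a highly basic oxygen, although its two neighbouring oxygens should temper this a little. N3 should be an acidic centre, and the adjacent carbon C4 and the nearby ring carbonyl should make it more acidic. The forecaster reasoned that neutralising the charges should drive both transfers strongly downhill, and that the cost of converting the pyridone to its hydroxy tautomer should be minor. The forecaster concluded that the transition state should be early in energy terms, with a low barrier. The forecaster expected H9 near the midpoint between N9 and O6, because a strong contact should place it between the two heavy atoms. It should lie slightly closer to O6, since oxygen should form shorter bonds and O6 should be highly basic. The forecaster expected N9-H9 to be stretched and the forming O6-H9 bond to be the shorter of the two.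

The coordinates and energies stem from OrbMol v2 (a neural network potential). For the energies, gas-phase electronic energy is meant, measured from the starting minimum; at the reactant end the molecules lie together as a single complex. This step carries a 1.6 kcal/mol reaction energy, between the two end minima, where the products stay together as one complex. At this level that is slightly uphill, so the guess that the transfers would run strongly downhill did not hold. The reactants face a barrier of 8.4 kcal/mol. The blind guess of 2.5 kcal/mol for the barrier came out 5.9 kcal/mol too low. One arrangement and conformer of the partners was followed, and a lower one may exist.

The geometry comes next, beginning with the proton H3. It is bound to N3 with N3-H3 at 1.04 Å at the reactant end of the path, set beside an N3-H3 length of 1.25 Å at the saddle point. On O1 the same proton shows H3-O1 at 1.26 Å in the transition structure, set beside H3-O1 at 0.99 Å in the path's last minimum. GFN2-xTB yielded the Wiberg bond orders. For H3 the calculation gives an N3-H3 bond order of 0.49 at the saddle point and an H3-O1 bond order of 0.38. Among the heavy atoms, the optimised structure shows a C4-O6 bond order of 1.15, an N3-C4 bond order of 0.83 and an O1-C2 bond order of 1.31. Around H9 the computed values are an N9-H9 bond order of 0.42 and an O6-H9 bond order of 0.45.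

Now the lengths around H9. The nitrogen of the pyridone carries this proton with N9-H9 measuring 1.04 Å in the path's first minimum, set beside N9-H9 of length 1.28 Å at the saddle. The forecast of 1.29 Å for N9-H9 turned out 0.01 Å too long. On the oxygen side, the product has an O6-H9 separation of 1.00 Å at the product end of the path, set beside O6-H9 of length 1.19 Å in the transition state. The guess of 1.19 Å for O6-H9 came out right to the printed digit. The potential approximates ωB97M-V with def2-TZVPD. The energy of the saddle point was lowered by three tenths of a kcal/mol, a shift fitted to DFT on like steps. Zero-point energy is missing from the electronic energies, while a hydrogen moves in this step.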